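On seeing the structures, the forecaster thought of a ring closure in which a three-atom unit of one molecule meets two carbons of the other. The molecules need names before anything else is said: partner A is `[CH2:7]=[N+:4]([O-:3])C(C)(C)C`, which bears O3, N4 and C7, and partner B is `N#C[C:2]#[C:5]C#N`, which bears C2 and C5.

What must change can be read off the drawing. C7-C2 forms and O3-C5 forms, so a ring of five atoms closes in the product `CC(C)(C)[N:4]1[CH2:7][C:2](C#N)=[C:5](C#N)[O:3]1`. Each of the two alkyne carbons carries a cyano group, C7 is a methylene end, and the tert-butyl group stands on N4.

How high should the barrier be? The forecaster reasoned that the two cyano groups would make the alkyne a very electron-poor partner. It reasoned that the filled orbital of the other molecule would therefore donate into the empty orbital of the alkyne. The forecaster judged the methylene carbon to be open to attack, and it expected the tert-butyl group to matter little for the forming bonds. A pairing of this kind should, to the forecaster, have a low barrier above the pre-reaction complex.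

Where should the transition state lie? The forecaster argued that a low barrier on a very exothermic ring-forming path would imply an early transition state with long forming bonds. It mistook the carbon end of the three-atom unit for the more nucleophilic one, which in a nitrone such as partner A is the oxygen, and so the carbon-carbon bond was expected to be more advanced than the carbon-oxygen bond. The carbon-oxygen distance should then be the longer of the two.

Now to the orbitals as calculated. The frontier levels leave a gap of 2.7 eV from the HOMO of partner A to the LUMO of partner B at B3LYP-D3(BJ)/def2-SVP, and the gap from the HOMO of partner B to the LUMO of partner A at B3LYP-D3(BJ)/def2-SVP, 8.5 eV, is larger than the gap from the HOMO of partner A to the LUMO of partner B at B3LYP-D3(BJ)/def2-SVP, 2.7 eV.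

The geometry of the saddle point comes next, starting at the carbon end. The optimised structure has a C7-C2 distance of 2.21 Å at the transition state. On this carbon-carbon contact, the forecast of 2.20 Å for C7-C2 came out 0.01 Å too short, which counts as a hit.

What of the oxygen end? There the same structure shows an O3-C5 distance of 2.02 Å. The forecast of 2.45 Å for O3-C5 came out 0.43 Å too long.

How far have the bonds come? A word on definitions is needed here: the bond orders are of Wiberg's kind, in the IAO basis and the charges are IAO charges, at B3LYP-D3(BJ)/def2-SVP. By that count, the bond order of C7-C2 at the transition state, 0.32, and that of O3-C5, 0.35, are about the same. Against the product values, on average the two forming bonds stand at 30% of their change in bond order at the transition state. As for the position of the saddle point on the path, the blind forecast that the transition state would be early holds: the transition state is early.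

Does charge move between the molecules at that point? In the calculation, partner A has given up 0.22 e of charge at the transition state.

What does it cost to reach this shape? The energies need their convention: unless something else is named, an energy here is an electronic energy at ωB97M-V/def2-TZVP on geometries from B3LYP-D3(BJ)/def2-SVP in the gas phase, and a barrier is counted from the complex of the two partners. Splitting the energy into parts, the 9.6 kcal/mol of electronic energy to distort partner A, the 14.5 kcal/mol of electronic energy to distort partner B and the electronic interaction energy of -24.0 kcal/mol between them add up to the barrier of 0.1 kcal/mol in electronic energy above the separated molecules at B3LYP-D3(BJ)/def2-SVP in the gas phase.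

The far end of the path is the ring itself. The step closes with a -46.6 kcal/mol reaction energy in electronic energy between the minima at the two ends of the path at ωB97M-V/def2-TZVP//B3LYP-D3(BJ)/def2-SVP in the gas phase.

There remains the height of the climb from the complex. The saddle point stands at a 9.9 kcal/mol barrier in electronic energy above the complex of the two partners at ωB97M-V/def2-TZVP//B3LYP-D3(BJ)/def2-SVP in the gas phase. For this energy, the blind forecast of 10.0 kcal/mol for the barrier in electronic energy above the complex of the two partners at ωB97M-V/def2-TZVP//B3LYP-D3(BJ)/def2-SVP in the gas phase came out 0.1 kcal/mol too high, which counts as a hit.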